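Across `C[C:7]1=[CH:5][CH2:11][CH:3]=[C:1](c2ccc([N+](=O)[O-])cc2)[CH2:10]1>>C[c:7]1[cH:5][cH:11][cH:3][c:1](-c2ccc([N+](=O)[O-])cc2)[cH:10]1.[H][H]`, the bond H11-C11 breaks and the bond C10-H10 breaks. The bond H11-H10 forms. As drawn, from left to right, this step is a loss of dihydrogen from a cyclohexa-1,4-diene to an arene.

The reactant `C[C:7]1=[CH:5][CH2:11][CH:3]=[C:1](c2ccc([N+](=O)[O-])cc2)[CH2:10]1` is a carbon ring of six atoms, and the labels run round it as C7, C5, C11, C3, C1, C10. Its two ring double bonds are C5-C7 and C1-C3. C11 and C10 are the two saturated ring carbons, each a methylene: C11 lies between C5 and C3, C10 between C7 and C1. Two ring atoms separate C11 from C10 along either path round the ring, C5 and C7 on one path, C3 and C1 on the other. H11 is one of the two hydrogens on C11, and H10 is one of the two on C10. C7 bears a methyl group, and C1 bears a phenyl ring with a nitro group para to the bond to C1; C5 and C3 each bear one hydrogen. So C10 has the two substituted ring carbons as neighbours, and C11 has the two ring carbons that carry hydrogen.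

H11 and H10 depart from C11 and C10, and the new bond H11-H10 joins them in dihydrogen, `[H][H]`. The ring bonds C11-C5, C11-C3, C7-C10 and C10-C1, single as drawn, each gain double-bond character, and C5-C7 and C1-C3, double as drawn, become bonds of the arene ring. The methyl group, the phenyl ring and the nitro group carry no bond that changes. What is new in the product `C[c:7]1[cH:5][cH:11][cH:3][c:1](-c2ccc([N+](=O)[O-])cc2)[cH:10]1` is the arene ring made from the six labelled carbons, in which C11 and C10 each bear one hydrogen.

Both barriers count from the reactant at its lowest located minimum, at B3LYP-D3(BJ)/def2-SVP, with geometries and harmonic frequencies of that level, as an ideal gas at 298.15 K and 1 atm; in this class one molecule passes through the saddle point. From electronic to Gibbs free energy a barrier adds three changes: zero-point energy, thermal enthalpy, and entropy times minus the temperature. 46.4 kcal/mol in electronic energy, 42.4 kcal/mol in free energy: a correction of -4.0 kcal/mol. 74 reactions of the class are counted: their median correction is -4.0 kcal/mol, and four of five run from -4.3 kcal/mol to -3.5 kcal/mol; here it lies inside that range. What to try on a further reaction of the class: take off 4.0 kcal/mol, allow a margin of 0.5 kcal/mol; at least four cases in five stayed inside that. 46.4 kcal/mol less 4.0 kcal/mol leaves 42.4 kcal/mol; computed: 42.4 kcal/mol; the gap, 0.0 kcal/mol, lies inside the margin.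

How often such an estimate holds was counted on some computed cases of the class; for further cases it may hold less often.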